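Question: for the rearrangement `C1C[C@H:8]([CH:4]=[O:3])O1>>C1C[C@@:8]2(O1)[O:3][CH2:4]2`, follow the bond changes along the computed path, locate the transition state, and give the barrier.

The reacting atoms O3, C4, H8 and C8 form a ring of four atoms at the transition state. In the reactant `C1C[C@H:8]([CH:4]=[O:3])O1`, C8 is a carbon of the oxetane ring. It carries the hydrogen H8 and the aldehyde carbon C4, and C4 is double-bonded to O3. In the product `C1C[C@@:8]2(O1)[O:3][CH2:4]2`, the former H8 stands on C4, and O3 bridges C4 and C8, so a three-membered ring of O3, C4 and C8 shares the atom C8 with the oxetane. Reading the two drawings against each other gives the list of changes. C8-H8 breaks. C4-H8 forms. O3-C8 forms. O3-C4 drops to a single bond. The bond between C4 and C8 is present on both sides.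

Three things are open. Does the hydrogen shift run alongside the closure of the new ring, or does one of them go before the other? Where on the path does the transition state lie? How high is the barrier?

Two conventions are needed for the walk along the path. For the bonds, bond orders are Wiberg bond orders in the IAO basis. For the energies, energies are given in electronic energy at B3LYP-D3(BJ)/def2-SVP in the gas phase, unless something else is named, and a barrier is counted from the minimum at the reactant end of the path.

The place to look at to begin with is the top of the path, and there the hydrogen H8 between its two carbons, with the distance from O3 to C8 beside it. The calculation finds that at 31% of the stretch of the path in which the bonds change the electronic energy at B3LYP-D3(BJ)/def2-SVP in the gas phase is 62.1 kcal/mol above the minimum at the reactant end of the path, with C4-H8 at 1.18 Å (bond order 0.75), O3-C8 at 2.30 Å (0.28), C8-H8 at 1.97 Å (0.09). This point is the saddle point itself: the transition state lies at 31% of the stretch of the path in which the bonds change.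

How do the two bonds to H8 relate to each other on the way? In the calculation, along the path C8-H8 and C4-H8 change together. What about the ring closure relative to the hydrogen shift? As for that sequence, along the path C8-H8 changes before O3-C8, and along the path O3-C8 lags behind C4-H8.

What remains to be looked at on the way to the product is the distance from O3 to C8. Near the product end of the stretch, at 97% of the stretch of the path in which the bonds change the electronic energy at B3LYP-D3(BJ)/def2-SVP in the gas phase is 28.8 kcal/mol above the minimum at the reactant end of the path, with C4-H8 at 1.10 Å (bond order 0.93), O3-C8 at 1.60 Å (0.80), C8-H8 at 2.24 Å (0.00).

The last question is the height of the barrier. The path itself has a 62.1 kcal/mol barrier in electronic energy above the minimum at the reactant end of the path at B3LYP-D3(BJ)/def2-SVP in the gas phase. A single-point energy on the same geometries yields a 61.4 kcal/mol barrier in electronic energy above the minimum at the reactant end of the path at ωB97M-V/def2-TZVP//B3LYP-D3(BJ)/def2-SVP in the gas phase.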